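`C/[N:2]=[N+:1](\C)[N-:9]C(=O)C(F)(F)F.C[Se][CH:7]=[CH2:6]>>C[Se][C@H:7]1[N:9](C(=O)C(F)(F)F)[N:1](C)[N:2](C)[CH2:6]1`

`C/[N:2]=[N+:1](\C)[N-:9]C(=O)C(F)(F)F.C1CC1[CH:7]=[CH2:6]>>C[N:2]1[N:1](C)[N:9](C(=O)C(F)(F)F)[C@H:7](C2CC2)[CH2:6]1`

One class holds both reactions shown: taken from left to right as drawn, either one is a 1,3-dipolar cycloaddition of an azimine to an alkene.

Both reactions have the same azimine on the left-hand side: a chain of the three nitrogen atoms N2, N1 and N9, with a methyl group on N2, a methyl group on N1 and a trifluoroacetyl group on N9. N2-N1 is drawn as a double bond, N1 bears a formal positive charge and N9 a formal negative charge. Beside the azimine stands an alkene with the double bond C6-C7, in which C6 is the methylene end. The right-hand side of each reaction is one molecule, a five-membered ring of N2, N1, N9, C7 and C6 with no formal charges. Two bonds close this ring: N2-C6 forms and N9-C7 forms. N2-N1 drops to a single bond, and C6-C7 drops to a single bond. Every pair of atoms bonded on the left-hand side stays bonded on the right-hand side.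

The one group that changes is the substituent on C7. In the methylseleno member it is a methylseleno group, joined to C7 through selenium. In the cyclopropyl member it is a cyclopropyl group, joined to C7 through a carbon atom of its three-membered ring. On the left-hand side this group stands directly on an atom whose bonds change, the alkene carbon C7, next to C6. On the right-hand side it stands on the same atom, now a ring carbon bonded to N9 and C6 and bearing one hydrogen.

Lower means further towards the negative; at 1.0 kcal/mol or less apart, two reaction energies are too close to call; the reaction energies compared are electronic ones, from the single level B3LYP-D3(BJ)/def2-SVP; reactants and products keep their gas-phase structures, and the solvent model is applied to these in a single-point calculation; right-hand side less left-hand side, taken between the separate, relaxed molecules of the two sides: that is either member's reaction energy.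

For the reaction energy in the gas phase the calculation returns -49.6 kcal/mol for the methylseleno member and -45.8 kcal/mol for the cyclopropyl member, so that the methylseleno member lies 3.8 kcal/mol lower.

Taken in a conductor-like polarizable continuum model of toluene, the reaction energy is -45.1 kcal/mol in the methylseleno member's case and -42.0 kcal/mol in the cyclopropyl member's; the methylseleno member's reaction energy is the lower of the two, by 3.1 kcal/mol.

The cyclopropyl member's reaction energy less the methylseleno member's equals the energy of an exchange on paper, in which the cyclopropyl member's reaction runs forwards and the methylseleno member's backwards.

The step from the gas phase to the conductor-like model of toluene changes the reaction energy of the methylseleno member by +4.5 kcal/mol and that of the cyclopropyl member by +3.8 kcal/mol; the difference between the two changes by 0.7 kcal/mol, from +3.8 kcal/mol to +3.1 kcal/mol.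

For this class the count runs over 289 pairs, which draw on 214 reactions: a pair's difference changes by a median of 0.5 kcal/mol, against 3.3 kcal/mol for a reaction energy alone, both as sizes; in eight pairs out of ten the change is 0.9 kcal/mol or less; a lower member is named in the gas phase in 224 pairs; in the conductor-like model of toluene that member stays lower in 207, gives way in none, and the call is too close in 17; that count includes this pair.

If the pair is a new one of this class, the difference in the gas phase serves as the estimate in the conductor-like model of toluene, to within 0.9 kcal/mol eight times out of ten; the lower member stays the lower in 207 of 224 pairs that can be ranked; for a single reaction energy the median shift is 3.3 kcal/mol, two times the difference's 0.5 kcal/mol or more; the counts compare one setting with the other and give no verdict on the continuum model.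

Carried over unchanged, this pair's difference would be off by 0.7 kcal/mol, within the 0.9 kcal/mol allowed; and the methylseleno member keeps the lower reaction energy from the gas phase to the conductor-like model of toluene.

How often such an estimate holds was counted on some computed cases of the class; for further cases it may hold less often.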